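`COc1ccccc1[N+:5](=[CH2:1])[CH-:6]/[CH:7]=[CH:3]\[CH3:4]`

Notes to self on this hydrogen shift. Start with the neighbours of the reacting atoms. N5 carries a formal plus charge, a phenyl ring with a methoxy group beside the point of attachment, and the methylene carbon C1, drawn double-bonded to it. Its third partner is C6, which carries the formal minus charge. C6 is bonded to C7, C7 is double-bonded to C3, and C3 carries C4, a methyl group. The step as drawn: `COc1ccccc1[N+:5](=[CH2:1])[CH-:6]/[CH:7]=[CH:3]\[CH3:4]>>COc1ccccc1[N:5]([CH3:1])/[CH:6]=[CH:7]\[CH:3]=[CH2:4]`

The step drawn here, read from left to right, is a [1,6] shift of hydrogen from a methyl group, cis to the dipole on the far carbon of the vinyl group, to the methylene end of a vinyl azomethine ylide, giving an N-methyl-1-aminodiene.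

Reading the two sides against each other, H4-C4 breaks and H4-C1 forms. C1 ends up as a methyl group on N5, and the product side shows no formal charges. In the drawing, C4-C3 rises to a double bond, C3-C7 drops to a single bond, C7-C6 rises to a double bond and N5-C1 drops to a single bond.

The saddle point and the minima on both sides were optimised at B3LYP-D3(BJ)/def2-SVP, in gas phase; every other level here is a single point on those structures. What do I want to pin down? How high is the barrier for moving H4 from C4 to C1, and by how much does that number differ from level to level?

Unless something else is named, barriers are counted from the reactant at its lowest located minimum and given in electronic energy, in the gas phase, at B3LYP-D3(BJ)/def2-SVP. For this shift, the geometry's own level gives a barrier of 4.8 kcal/mol at B3LYP-D3(BJ)/def2-SVP in the gas phase, in electronic energy, above the reactant at its lowest located minimum. The first single point comes to a barrier of 7.0 kcal/mol at B3LYP/def2-SVP//B3LYP-D3(BJ)/def2-SVP in the gas phase, in electronic energy, above the reactant at its lowest located minimum. The second, with another functional and another basis set, gives a barrier of 7.0 kcal/mol at ωB97X-D/def2-TZVP//B3LYP-D3(BJ)/def2-SVP in the gas phase, in electronic energy, above the reactant at its lowest located minimum.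

Now the two ends of the step, the charged starting structure and the neutral diene. The calculation assigns the step a -26.0 kcal/mol reaction energy at B3LYP-D3(BJ)/def2-SVP in the gas phase, in electronic energy, between the reactant and the product, each at its lowest located minimum. The first single point has a -25.5 kcal/mol reaction energy at B3LYP/def2-SVP//B3LYP-D3(BJ)/def2-SVP in the gas phase, in electronic energy, between the reactant and the product, each at its lowest located minimum. The second has a -28.0 kcal/mol reaction energy at ωB97X-D/def2-TZVP//B3LYP-D3(BJ)/def2-SVP in the gas phase, in electronic energy, between the reactant and the product, each at its lowest located minimum.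

Last item for these notes: each single-point barrier set against the geometry's own level, in the same order. In electronic energy in the gas phase, the change from B3LYP-D3(BJ)/def2-SVP to B3LYP/def2-SVP//B3LYP-D3(BJ)/def2-SVP raises the barrier, counted from the reactant at its lowest located minimum, by 2.2 kcal/mol. Then the second single point: in electronic energy in the gas phase, the change from B3LYP-D3(BJ)/def2-SVP to ωB97X-D/def2-TZVP//B3LYP-D3(BJ)/def2-SVP raises the barrier, counted from the reactant at its lowest located minimum, by 2.2 kcal/mol.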